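Notes to self on the cage-to-lactam step. The forecaster could see the two structures, the list of bonds that change, the level and the medium. It could see no energy, no length and no bond order from the calculation.

What the drawing shows. The reactant is `[O:2]=[C:9]1[C@H:3]2[CH:8]=[CH:7][C@@H:1]1[NH:10]2`, the product `[O:2]=[c:9]1[nH:10][cH:1][cH:7][cH:8][cH:3]1`. In the reactant the carbonyl carbon C9 is bonded to O2, C1 and C3. N10 bridges C1 and C3, and the C7-C8 double bond links C1 to C3 on the other side. To reach the six-membered lactam ring, C9-N10 forms, C9-C1 breaks and N10-C3 breaks. The reacting atoms make a ring of six atoms at the transition state.

The forecast. The forecaster pictured C9 walking from C1 across to N10 while, in its view, N10 would release C3. It reasoned that the character developing on C1 should be steadied by the neighbouring C7-C8 double bond as C9-C1 lengthens. It thought the nitrogen lone pair could begin to donate into C9 as N10-C3 loosens. The forecaster held that the old bonds would have to be stretched before the new bond becomes bonding. It therefore expected C9-C1 to be elongated and C9-N10 to be still long at the transition state, and it guessed a central transition state on that geometric ground. For the barrier, the forecaster argued that relief of the cage and conjugative help should keep the climb moderate.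

Now the calculation, geometry to begin with. At the start it gives C9-C1 measuring 1.59 Å at the reactant end of the path and N10-C3 measuring 1.49 Å. The saddle point shows lengths of 1.47 Å for C9-N10 and 2.13 Å for C9-C1 and 1.60 Å for N10-C3 at the transition state. For reference, the calculation gives C9-N10 measuring 1.41 Å at the product end of the path.

Next question: how far has each bond changed? A convention is needed here: by bond order is meant the Wiberg bond order in the IAO basis, by charge the IAO charge, at B3LYP-D3(BJ)/def2-SVP. According to the calculation, C9-N10 has covered 74% of the way to its product bond order at the transition state, and C9-C1 has covered 69% of the way to its product bond order. For the third bond, N10-C3 has covered 22% of the way to its product bond order. Side by side, the bond order of C9-C1 at the transition state, 0.27, is smaller than that of N10-C3, 0.77. On the sequence, along the path C9-N10 changes before N10-C3, and along the path N10-C3 lags behind C9-C1. So the forecaster's guess that both old bonds would stretch before the new bond becomes bonding does not hold. On average, the three forming and breaking bonds have made 55% of their change in bond order on average at the transition state. The calculation also gives a synchronicity of 0.70 at the transition state, and the path has a single stage.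

The charges, for where the electrons sit. At nitrogen the calculation has N10 with a charge of -0.39 e at the reactant end of the path, against N10 with a charge of -0.18 e at the transition state. At the carbon that C9 leaves, it has C1 with a charge of -0.07 e at the reactant end of the path, against C1 with a charge of -0.21 e at the transition state.

Now the energies. Convention: barriers are counted from the minimum at the reactant end of the path; unless something else is named they are given in electronic energy, in the gas phase, at ωB97M-V/def2-TZVP//B3LYP-D3(BJ)/def2-SVP. The calculation gives a barrier of 42.5 kcal/mol in electronic energy above the minimum at the reactant end of the path at ωB97M-V/def2-TZVP//B3LYP-D3(BJ)/def2-SVP in the gas phase. For the whole step it gives a reaction energy of -63.1 kcal/mol in electronic energy between the minima at the two ends of the path at ωB97M-V/def2-TZVP//B3LYP-D3(BJ)/def2-SVP in the gas phase.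

Verdicts, item by item. On the place of the saddle point: the blind forecast that the transition state would be central holds: the transition state is central. On the breaking bond at C9: the blind forecast of 2.15 Å for C9-C1 at the transition state came out 0.02 Å too long, which counts as a hit. On the new bond: the forecast of 2.05 Å for C9-N10 came out 0.58 Å too long. On the height of the climb: the blind forecast of 27.0 kcal/mol for the barrier in electronic energy above the minimum at the reactant end of the path at ωB97M-V/def2-TZVP//B3LYP-D3(BJ)/def2-SVP in the gas phase came out 15.5 kcal/mol too low.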